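Start with what the drawing shows: `COC(=O)[N-:4]/[N+:8](C)=[N:9]/C.CO[CH:3]=[CH2:5]>>COC(=O)[N:4]1[N:8](C)[N:9](C)[C@@H:3](OC)[CH2:5]1`. The dipole `C/[N:9]=[N+:8](\C)[N-:4]C(=O)OC` has a carbamate group on its end nitrogen N4, a methyl group on the middle nitrogen N8 and another methyl group on its other end nitrogen N9. Its partner in that drawing is the alkene `[CH2:5]=[CH:3]OC`, with a methoxy group on C3 and only hydrogens on the methylene end C5. The second reaction keeps the same dipole and uses the alkene `[CH2:5]=[CH:3]C(=O)OC`, where C3 carries a methoxycarbonyl group. That is the one change, and it sits on C3 itself, an atom that gains a bond. N9-C3 forms and N4-C5 forms, while N9-N8 drops to a single bond and C3-C5 drops to a single bond. Both products are drawn with a five-membered ring.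

The forecaster reasoned that the dipole would act as the nucleophile and that N4 would seek an electrophilic alkene carbon. It expected the ester group on C3 to make C5 just such a carbon. The forecaster thought the methoxy group would instead push electron density onto C5 and leave N4 facing a mismatched partner. The forecaster concluded that the methoxycarbonyl member would have the lower barrier, by the gap typical of a switch from a matched to a mismatched pairing.

The level is ωB97M-V/def2-TZVP//B3LYP-D3(BJ)/def2-SVP in the gas phase, the energies are given in electronic energy and a barrier is counted from the separated molecules, unless something else is named. The blind forecast that the methoxycarbonyl member would have the lower barrier holds: the barrier in electronic energy above the separated molecules at ωB97M-V/def2-TZVP//B3LYP-D3(BJ)/def2-SVP in the gas phase for the methoxy member, 17.2 kcal/mol, is higher than that for the methoxycarbonyl member, 2.6 kcal/mol. As for the size of the gap, the blind forecast of 4.0 kcal/mol for the gap by which the methoxycarbonyl member would lie below the other, both barriers taken in electronic energy above the separated molecules at ωB97M-V/def2-TZVP//B3LYP-D3(BJ)/def2-SVP in the gas phase, came out 10.6 kcal/mol too small. Going from one member to the other, the barrier in electronic energy above the separated molecules at ωB97M-V/def2-TZVP//B3LYP-D3(BJ)/def2-SVP in the gas phase of the methoxy member lies 14.6 kcal/mol above that of the methoxycarbonyl member.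

Now to the two transition states, bond by bond. For what comes now, the charges are IAO charges and the bond orders are of Wiberg's kind, in the IAO basis, at B3LYP-D3(BJ)/def2-SVP. The group that was changed stands on C3. What of N9-C3, the new bond to that carbon? N9-C3 at the transition state of the methoxycarbonyl member, 2.40 Å, is longer than that bond at the transition state of the methoxy member, 2.14 Å. The other new bond is N4-C5, at the methylene end of the alkene. N4-C5 at the transition state of the methoxy member, 2.01 Å, is longer than that bond at the transition state of the methoxycarbonyl member, 1.92 Å.

Each member can also be read on its own. N9-C3 at the transition state of the methoxy member, 2.14 Å, is longer than N4-C5, 2.01 Å. For the other member, N9-C3 at the transition state of the methoxycarbonyl member, 2.40 Å, is longer than N4-C5, 1.92 Å, and N4-C5 is further along than N9-C3 at the transition state of the methoxycarbonyl member. Along the path as a whole, the transition state of the methoxy member is central, while the transition state of the methoxycarbonyl member is early.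

Next come the atoms that take the new bonds. On C3, the atom with the changed group, the charge on C3 at the transition state of the methoxy member, 0.04 e, is more positive than that at the transition state of the methoxycarbonyl member, -0.24 e. At the methylene end, the charge on C5 at the transition state of the methoxycarbonyl member, -0.17 e, is more positive than that at the transition state of the methoxy member, -0.27 e. At the two end nitrogens of the dipole, the charge on N9 at the transition state of the methoxycarbonyl member, -0.16 e, is more positive than that at the transition state of the methoxy member, -0.20 e, and the charge on N4 at the transition state of the methoxycarbonyl member, -0.21 e, and that at the transition state of the methoxy member, -0.22 e, are about the same.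

At the end of the path, with both rings closed, the reaction energy in electronic energy between the separate, relaxed molecules of the two sides at ωB97M-V/def2-TZVP//B3LYP-D3(BJ)/def2-SVP in the gas phase for the methoxy member, -49.5 kcal/mol, is lower than that for the methoxycarbonyl member, -43.7 kcal/mol.

Does the N9-C3 distance at the transition state go along with the barrier here?

In this pair the lower barrier in electronic energy above the separated molecules at ωB97M-V/def2-TZVP//B3LYP-D3(BJ)/def2-SVP in the gas phase goes with the longer N9-C3 distance at the transition state.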